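What does the bicyclic adduct become when it loses carbon dioxide, how high is the barrier, and what does the transition state look like? The forecaster could see the structures, the bonds that change, the level and the medium; it could see no number of the calculation. The step as drawn is `COC(=O)[C:9]1=[CH:7][C@@H:6]2[C@@H](OC)C[C@H:4]1[O:3][C:1]2=O>>COC(=O)[C:9]1=[CH:4]C[C@H](OC)[CH:6]=[CH:7]1.O=[C:1]=[O:3]`. As drawn, from left to right, this step is a retro-Diels-Alder loss of carbon dioxide from the bicyclic adduct of a 2-pyrone and an alkene.

Reading the left side, C1 is a carbonyl carbon joined to C6 and to O3, and O3 is joined to C4, so a bridge of two atoms links C6 and C4. These two carbons are also linked through C7 and C9, which carry the ring double bond. A third link runs through the carbon with the methoxy group and a methylene carbon. C9 carries the ester group. On the right side, C6-C1 and C4-O3 are gone, and C1 and O3 have left as carbon dioxide. Two bonds break. C7-C9 drops to a single bond, C6-C7 and C9-C4 each rise to a double bond, and O3-C1 rises to a double bond. What remains is a six-membered carbon ring with two double bonds, still bearing both the ester group and the methoxy group.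

The forecaster reasoned that the bicyclic core would open to a diene and a very stable small molecule. It concluded that the step should have a large driving force. The forecaster expected the ester group on C9 to conjugate with the growing diene and to ease the barrier slightly. From these points the forecaster inferred a figure for the free-energy barrier. The forecaster thought that both breaking bonds should be stretched beyond their normal lengths and still short of separation. It reasoned that C4-O3 should stretch the more readily. The forecaster expected negative charge on O3 to be shared with the carbonyl oxygen. It reasoned that C6-C1 should trail, and that its distance at the transition state should be the larger of the two. The forecaster concluded that the transition state would be central.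

Energies come next, and the level is ωB97M-V/def2-TZVP//B3LYP-D3(BJ)/def2-SVP in the gas phase and the energies are given in free energy (harmonic, 1 atm), unless something else is named; a barrier is counted from the minimum at the reactant end of the path. For this loss of carbon dioxide the calculation gives a barrier of 35.2 kcal/mol in free energy (harmonic, 1 atm) above the minimum at the reactant end of the path at ωB97M-V/def2-TZVP//B3LYP-D3(BJ)/def2-SVP in the gas phase. The blind forecast of 30.0 kcal/mol for the barrier in free energy (harmonic, 1 atm) above the minimum at the reactant end of the path at ωB97M-V/def2-TZVP//B3LYP-D3(BJ)/def2-SVP in the gas phase came out 5.2 kcal/mol too low.

The optimised saddle point has a single imaginary frequency of 543i cm-1. Of the stretching of the two breaking bonds in the imaginary mode, C6-C1 makes up 67%. The path has a single stage.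

Now the geometry of the two bonds that break. For the carbon-carbon bond the path opens with a C6-C1 distance of 1.53 Å at the reactant end of the path, and the saddle point has a C6-C1 distance of 1.83 Å at the transition state. The forecast of 2.20 Å for C6-C1 came out 0.37 Å too long. For the carbon-oxygen bond the same two points carry a C4-O3 distance of 1.45 Å at the reactant end of the path and a C4-O3 distance of 2.14 Å at the transition state. The forecast of 2.10 Å for C4-O3 came out 0.04 Å too short, which counts as a hit.

The bonding at the saddle point is the remaining question, and charges are IAO charges and bond orders are Wiberg bond orders in the IAO basis, at B3LYP-D3(BJ)/def2-SVP. The computed structure has a C6-C1 bond order of 0.54 at the transition state and a C4-O3 bond order of 0.29. The bonds of the carbon ring show a C6-C7 bond order of 1.31, a C9-C4 bond order of 1.36 and a C7-C9 bond order of 1.38. The departing unit has an O3-C1 bond order of 1.53. As for progress, C6-C1 has covered 42% of the way to its product bond order, and C4-O3 has covered 68% of the way to its product bond order. The two breaking bonds have made 55% of their change in bond order on average. The blind forecast that the transition state would be central holds: the saddle point is central.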